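Which bonds have to be made and broken? They stand between the labelled atoms of `C[Si:6](C)(C)[O:2]/[CH:3]=[CH:8]\[CH:5]=[N:7]\C(F)(F)F>>C[Si:6](C)(C)[N:7](C(F)(F)F)/[CH:5]=[CH:8]\[CH:3]=[O:2]`.

The step drawn here, read from left to right, is a 1,5-shift of a silyl group from oxygen to nitrogen.

One bond is new on the product side, and that is N7-Si6. One bond is gone, and that is O2-Si6.

What is the molecule on the left? `C[Si:6](C)(C)[O:2]/[CH:3]=[CH:8]\[CH:5]=[N:7]\C(F)(F)F` is an open chain with five reacting atoms in a row: O2, C3, C8, C5 and N7. One end of this chain is a silyl ether oxygen on a carbon-carbon double bond, and the other end is an imine.

What is the molecule on the right? `C[Si](C)(C)N(/C=C\C=O)C(F)(F)F` is also an open chain. Its oxygen end is an aldehyde, and its nitrogen end is a silylated enamine.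

What happens to the drawn bonds along the chain? C3-O2 rises to a double bond, and C8-C3 drops to a single bond. C5-C8 rises to a double bond, and N7-C5 drops to a single bond.

What sits at the reacting atoms? Si6 carries three methyl groups. N7, the atom that receives the silyl group, carries a trifluoromethyl group. C3, the carbon of the new carbonyl group, bears one hydrogen.

Throughout this class one molecule becomes another; both reaction energies are taken between the reactant and the product, each at its lowest located minimum, the reactant side's energy being taken off the product side's; the level is B3LYP-D3(BJ)/def2-SVP in the gas phase, for geometries and harmonic frequencies too.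

This step's reaction energy: 4.4 kcal/mol in electronic energy, 4.5 kcal/mol with zero-point energy; the correction is +0.1 kcal/mol.

Every vibration keeps some energy even at absolute zero, its zero-point energy; no molecule is gained or lost here, so the correction reflects stiffer or softer vibrations, not more or fewer of them.

Over all 14,077 computed steps in which one molecule becomes another, whatever their class, none larger than 26 non-hydrogen atoms, the corrections have their median at 0.0 kcal/mol; -0.9 kcal/mol to +1.8 kcal/mol holds four in five; where no class is known, nothing is added to the electronic reaction energy; keep a margin of 1.8 kcal/mol.

Set apart as this class, 66 counted steps show a median correction of +0.7 kcal/mol, with +0.3 kcal/mol to +1.0 kcal/mol for four in five; this step's own correction lies under that range.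

On a further step of the class the estimate of the reaction energy with zero-point energy is its electronic reaction energy plus 0.7 kcal/mol, give or take 0.4 kcal/mol (how far that range reaches from its median); the two margins come from how far the corrections scatter; the error of the level itself is in neither.

Here the rule by the count of molecules leaves 4.4 kcal/mol as it stands, and the calculation gives 4.5 kcal/mol: a gap of 0.1 kcal/mol, inside that rule's margin of 1.8 kcal/mol.

By the class's median, 4.4 kcal/mol plus 0.7 kcal/mol, the estimate for this step is 5.1 kcal/mol: a gap of 0.6 kcal/mol to the computed 4.5 kcal/mol, outside the class's margin of 0.4 kcal/mol; here the coarser rule comes nearer.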